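Student: How high is the barrier for this cycloaddition, and how does the number depend on the level at which it is evaluated?

Tutor: Let us start from the two molecules as they are drawn. The azide `N#CC[N:5]=[N+:4]=[N-:3]` carries a cyanomethyl group on N5; next to N5 comes the central N4 with its formal positive charge, and the chain of nitrogens ends at N3 with its formal negative charge. The alkene `[CH2:1]=[CH:2]C1CC1` has an unsubstituted methylene end, C1, and a second carbon, C2, that bears a cyclopropyl ring. With the labels in place the step is `N#CC[N:5]=[N+:4]=[N-:3].C1CC1[CH:2]=[CH2:1]>>N#CC[N:5]1[N:4]=[N:3][C@@H:2](C2CC2)[CH2:1]1`.

Two bonds form: N5-C1 is a new bond, and N3-C2 is a new bond as well. C1-C2 drops to a single bond, and N5-N4 drops to a single bond. The substituted nitrogen therefore ends up beside the methylene carbon, and the cyclopropyl carbon beside the terminal nitrogen. At the saddle point the reacting atoms form a ring of five atoms: C1, C2, N3, N4 and N5.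

Now your question splits in two. How high is the barrier at the level that produced the geometries? And what do the other levels give as single points on those same geometries? A convention is needed for the energies: the level is B3LYP-D3(BJ)/def2-SVP in the gas phase and the energies are given in electronic energy, unless something else is named; a barrier is counted from the separated molecules.

For the whole series, keeping the structures of the saddle point and of the minima on both sides as B3LYP-D3(BJ)/def2-SVP gave them, the barrier in electronic energy above the separated molecules in the gas phase is 13.3 kcal/mol at B3LYP-D3(BJ)/def2-SVP, 19.7 kcal/mol at B3LYP/def2-SVP, 11.6 kcal/mol at B3LYP-D3(BJ)/6-31G(d), 16.4 kcal/mol at M06-2X/6-31G(d) and 17.3 kcal/mol at ωB97X-D/def2-SVP.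

The reaction energy deserves a paragraph of its own. At the geometry's own level the calculation finds a -30.8 kcal/mol reaction energy in electronic energy between the separate, relaxed molecules of the two sides at B3LYP-D3(BJ)/def2-SVP in the gas phase. Switching off the dispersion term leaves a -24.8 kcal/mol reaction energy in electronic energy between the separate, relaxed molecules of the two sides at B3LYP/def2-SVP//B3LYP-D3(BJ)/def2-SVP in the gas phase. With the other basis set comes a -33.0 kcal/mol reaction energy in electronic energy between the separate, relaxed molecules of the two sides at B3LYP-D3(BJ)/6-31G(d)//B3LYP-D3(BJ)/def2-SVP in the gas phase. The next level yields a -38.6 kcal/mol reaction energy in electronic energy between the separate, relaxed molecules of the two sides at M06-2X/6-31G(d)//B3LYP-D3(BJ)/def2-SVP in the gas phase, and the final one a -37.9 kcal/mol reaction energy in electronic energy between the separate, relaxed molecules of the two sides at ωB97X-D/def2-SVP//B3LYP-D3(BJ)/def2-SVP in the gas phase.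

What remains are the shifts of the barrier, in the same order. As for the dispersion term, at B3LYP-D3(BJ)/def2-SVP, in electronic energy, the D3(BJ) dispersion term lowers the barrier, counted from the separated molecules, by 6.4 kcal/mol. Set against B3LYP-D3(BJ)/def2-SVP, B3LYP-D3(BJ)/6-31G(d)//B3LYP-D3(BJ)/def2-SVP lowers the barrier, counted from the separated molecules, by 1.7 kcal/mol, both in electronic energy in the gas phase. Set against B3LYP-D3(BJ)/def2-SVP, M06-2X/6-31G(d)//B3LYP-D3(BJ)/def2-SVP raises the barrier, counted from the separated molecules, by 3.1 kcal/mol, both in electronic energy in the gas phase. Set against B3LYP-D3(BJ)/def2-SVP, ωB97X-D/def2-SVP//B3LYP-D3(BJ)/def2-SVP raises the barrier, counted from the separated molecules, by 4.0 kcal/mol, both in electronic energy in the gas phase.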